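`CS(=O)(=O)[N:1]=[N+:2]=[N-:8].COC(=O)[CH:7]=[CH2:9]`

Five atoms make up the ring in which the bonds change, N1, N2, N8, C9 and C7, and the reaction as drawn shows where each of them starts and ends: `CS(=O)(=O)[N:1]=[N+:2]=[N-:8].COC(=O)[CH:7]=[CH2:9]>>COC(=O)[C@H:7]1[N:1](S(C)(=O)=O)[N:2]=[N:8][CH2:9]1`

The step drawn here, read from left to right, is a 1,3-dipolar cycloaddition of an azide to an alkene. Partner A is `CS(=O)(=O)[N:1]=[N+:2]=[N-:8]`, which bears N1, N2 and N8, and partner B is `[CH2:9]=[CH:7]C(=O)OC`, which bears C7 and C9.

What has to change? N1 must bond to C7 and N8 to C9, so two bonds form and the ring closes. C7-C9 drops to a single bond, and N1-N2 drops to a single bond as well. N2-N8 is drawn double on both sides.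

Which groups sit at these ends? N1 bears the methylsulfonyl group, C7 bears the ester group and one hydrogen, C9 is a methylene end, and N8 carries no substituent. The two new bonds therefore join different ends of each partner.

Does an intermediate interrupt the path between the separate partners and the ring? Along the path the bonds change in one stage. That leaves one saddle point to look at, and the calculation locates it with a single imaginary frequency of 375i cm-1. In that mode, N1-C7 makes up 35% of the stretching of the two forming bonds in the imaginary mode, and N8-C9 makes up 65% of the stretching of the two forming bonds in the imaginary mode.

How long are the new bonds at this point? The optimised structure has 2.18 Å for N1-C7 and 2.02 Å for N8-C9 at the transition state. At the end of the path they stand in the ring with an N1-C7 distance of 1.46 Å at the product end of the path and an N8-C9 distance of 1.48 Å.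

By bond order is meant the Wiberg bond order in the IAO basis, by charge the IAO charge. In these terms, how far has each bond travelled at the saddle point? The new contacts show an N1-C7 bond order of 0.30 at the transition state and an N8-C9 bond order of 0.43, and on average the two forming bonds stand at 37% of their change in bond order. The bonds within the partners show an N1-N2 bond order of 1.39, a C7-C9 bond order of 1.48 and an N2-N8 bond order of 2.08. Where, then, does this point lie between reactants and product? This is an early transition state, with a synchronicity of 0.84 at the transition state.

Which partner gives electrons as the ring builds? At this point, partner B has given up 0.08 e of charge at the transition state, and partner A has taken up 0.08 e of charge at the transition state. The frontier orbitals bear on the same question: the gap from the HOMO of partner A to the LUMO of partner B at B3LYP-D3(BJ)/def2-SVP, 6.8 eV, is larger than the gap from the HOMO of partner B to the LUMO of partner A at B3LYP-D3(BJ)/def2-SVP, 5.5 eV.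

How high is the climb to this saddle point? Here the level is B3LYP-D3(BJ)/def2-SVP in the gas phase, energies are told in free energy (harmonic, 1 M) and a barrier is measured from the separated molecules, save where something else is named. In the calculation, with the saddle point and the minima on both sides kept as optimised at B3LYP-D3(BJ)/def2-SVP, the barrier in free energy (harmonic, 1 M) above the separated molecules in the gas phase comes to 22.4 kcal/mol at B3LYP-D3(BJ)/def2-SVP, 31.1 kcal/mol at B3LYP/6-31G(d), 28.4 kcal/mol at M06-2X/6-311+G(d,p) and 27.3 kcal/mol at PBE0-D3(BJ)/def2-TZVP.

And where does the step end? The calculation closes it with a -11.7 kcal/mol reaction energy between the separate, relaxed molecules of the two sides, in free energy (harmonic, 1 M) at B3LYP-D3(BJ)/def2-SVP in the gas phase.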